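Student: For `c1c(c2c(cccc2)s1)[C:3](c1cc(OC)c(OC)c(OC)c1)=[CH2:2].C[CH:6]C>>C[CH:6](C)[CH2:2][C:3](c1cc(OC)c(OC)c(c1)OC)c1csc2ccccc12`, how close are the two reacting carbons at the transition state, and how large is the barrier?

Tutor: Let us read the drawing together, one side at a time.

The drawing shows an attack of a carbon radical at the methylene carbon of a vinyl arene.

On the left, C2 is a methylene carbon joined by a double bond to C3. C3 bears no hydrogen. It carries two ring groups: a phenyl ring with three methoxy groups and a benzothiophene ring system. The partner is the isopropyl radical, whose radical carbon C6 carries two methyl groups and one hydrogen.

Now compare the right side. C2-C6 is a new bond, and C2-C3 becomes single. C3 is the radical carbon in the product, bonded to C2 and to both ring groups. One bond forms, and none breaks.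

That leaves two geometric questions. How far apart are C2 and C6 at the saddle point, and how long is the double bond of the substrate there?

The optimised structure shows C2-C6 of length 2.36 Å at the saddle point and C2-C3 at 1.36 Å in the transition structure. For comparison, the substrate has a C2-C3 distance of 1.33 Å at the path's reactant end. The product side of the drawing has C2-C6 of length 1.55 Å at the product end of the path and C2-C3 at 1.50 Å at the path's end.

Now for the energies, and a word on how to read them: gas-phase electronic energy is meant, counted from the complex of both partners.

OrbMol v2 (a neural network potential) provided the energies and coordinates.

How high is the climb? The calculation finds a 4.0 kcal/mol barrier. The start is one located arrangement of the partners, in one conformer, which need not be the lowest.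

And where does the step finish? It comes out with a -32.5 kcal/mol reaction energy, from start to end of the path. The potential imitates ωB97M-V/def2-TZVPD.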